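Student: In `CCC[C@H:1]1[CH2:8][C@H:5]2[CH:9]=[CH:10][C@@H:2]1[CH:6]=[CH:11]2>>CCC[CH:1]=[CH2:8].[cH:5]1[cH:9][cH:10][cH:2][cH:6][cH:11]1`, which bonds have to be made and broken, and what is each molecule?

Tutor: C5-C8 and C2-C1 are the two bonds that break, and no pair of atoms that stands apart in the reactant is joined in the products. As drawn, from left to right, this step is a retro-Diels-Alder loss of an alkene from a bicyclooctadiene to an arene. The reactant is a bicyclic diene. C5 and C2 are its two bridgeheads, each bearing one hydrogen, and three bridges of two carbons run between them. One bridge is the saturated pair C8 and C1, and the other two are the alkene units C9 and C10, and C11 and C6. C5 is joined to C8, C9 and C11, while C2 is joined to C1, C10 and C6. C8 is a methylene carbon, and C1 carries one hydrogen and a propyl chain. Two molecules stand on the product side. One is the alkene `[CH2:8]=[CH:1]CCC`, in which C1-C8 rises to a double bond, with C8 as the methylene end and the propyl chain on C1. The other is benzene, `[cH:5]1[cH:9][cH:10][cH:2][cH:6][cH:11]1`, a ring of six carbons, each with one hydrogen. In that ring, C5-C9, C5-C11, C10-C2 and C2-C6 gain double-bond character. C9-C10 and C6-C11, drawn as double bonds in the reactant, become ring bonds of benzene.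

Reaction energies are differences between the separate, relaxed molecules of the two sides; electronic energies in the gas phase are used throughout; only the level of the energy changes: the geometries are those of B3LYP-D3(BJ)/def2-SVP. This step's reaction energy is -15.0 kcal/mol at B3LYP/def2-SVP and -6.3 kcal/mol at B3LYP-D3(BJ)/def2-SVP: a shift of +8.7 kcal/mol. In this class, with 149 steps counted, the shift has its median at +8.0 kcal/mol; +7.2 kcal/mol to +9.4 kcal/mol holds eight of ten; this step is among those counted and lies inside that span. For a further step of this class, the class's rule gives its reaction energy at B3LYP-D3(BJ)/def2-SVP as the one at B3LYP/def2-SVP plus 8.0 kcal/mol, usually to within 1.4 kcal/mol, that span's farthest reach from its median; it is the shift's spread that the margin measures: how near either level comes to the true value is another matter. Worked on this step, -15.0 kcal/mol plus 8.0 kcal/mol makes -7.0 kcal/mol, where B3LYP-D3(BJ)/def2-SVP gives -6.3 kcal/mol, 0.7 kcal/mol away, inside the margin.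

How often such an estimate holds was counted on some computed cases of the class; for further cases it may hold less often.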